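Two bonds have to change in `CC(=O)OCS[C:3]([O:5][CH2:4][CH:1]=[CH2:7])=[S:9]>>CC(=O)OCS[C:3](=[O:5])[S:9][CH2:7][CH:1]=[CH2:4]`. S9-C7 forms. O5-C4 breaks in the same step as drawn. The reactant is built around the thiocarbonyl carbon C3. That carbon holds S9 by a double bond and O5 by a single bond, and its third neighbour is a sulfur atom carrying a methylene group that bears an acetoxy group. O5 carries an allyl chain: C4 is the methylene end joined to O5, C1 is the central carbon with one hydrogen, and C7 is the terminal methylene, joined to C1 by a double bond. No group other than hydrogen sits on C4, C1 or C7. The atoms S9, C3, O5, C4, C1 and C7 form a ring of six atoms at the transition state, and the ring is a boat. In the product, C3-O5 rises to a double bond and S9-C3 drops to a single bond, which leaves C3 as a carbonyl carbon between two sulfur atoms. The allyl chain now hangs from S9 through C7, C4-C1 rises to a double bond, C1-C7 drops to a single bond, and C4 is the new terminal methylene. Of this reaction's class 33 reactions are computed by us and summarised on a card (the numbers of one class's reactions, counted together); each is, as drawn, a [3,3] rearrangement of an O-allylic thiono compound to the S-allylic thiolo compound, drawn as one step; without exception they start from an O-allyl xanthate whose allyl part bears no group; the card takes, of each reaction, the path that passes through a boat-shaped saddle point. Electronic energies throughout, at ωB97M-V/def2-TZVP//B3LYP-D3(BJ)/def2-SVP in the gas phase; barriers are measured from the minimum at the reactant end of the path. The barriers on the card centre on a median of 30.0 kcal/mol and, for eight of ten, stay between 27.8 kcal/mol and 31.2 kcal/mol. For a member left out, the estimate by the others' median lies 1.2 kcal/mol from its calculated barrier on the mean; it comes within two kcal/mol for 85% of the members. Estimated from the other members alone, this reaction's barrier is 30.0 kcal/mol. Computed for this reaction itself, the barrier is 28.0 kcal/mol. That lies inside the span of the card's middle eight tenths. The estimate is 2.0 kcal/mol too high; this miss is larger than the card's mean error, 1.2 kcal/mol. At the saddle point, in eight of ten of the card's reactions S9-C7 measures between 2.58 Å and 2.69 Å; the card's estimate is 2.60 Å, the calculated length 2.67 Å; in eight of ten of the card's reactions O5-C4 measures between 1.90 Å and 1.93 Å; the card's estimate is 1.90 Å, the calculated length 1.92 Å.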